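The bonds to be made and broken stand in the reaction `O/[C:1]([N:5]=[CH2:3])=[CH:8]/[NH:2][CH3:7]>>[H]/[O+]=[C:1]([N:5]([CH2-:3])[CH3:7])/[CH:8]=[N:2]/[H]`: C7-N5 forms and C7-N2 breaks. C7 is the methyl carbon. In the reactant it is attached to N2, which also carries a hydrogen and is joined to C8; in the product it is attached to N5. N2 and N5 are linked through C8 and C1, so the methyl group passes between two nitrogens of one molecule.

Other drawn bonds change as well. C3-N5, a double bond in the reactant, drops to a single bond. C1-C8 drops to a single bond too, and N2-C8 rises to a double bond. The oxygen on C1 keeps its hydrogen and is drawn doubly bonded to C1 in the product, with a positive formal charge, while C3 is drawn as a methylene end with a negative formal charge. N5 carries three carbon neighbours in the product: C1, C3 and C7.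

The drawing gives no height for the saddle point between these structures. The saddle point and the minima on both sides were optimised at B3LYP-D3(BJ)/def2-SVP in the gas phase; B3LYP/def2-SVP, M06-2X/def2-TZVP and ωB97M-V/def2-TZVP enter as single points on those structures. Two questions stay open. How far does the barrier of this saddle point differ from level to level? And how large is the reaction energy at each of these levels?

What follows is electronic energy at B3LYP-D3(BJ)/def2-SVP in the gas phase wherever nothing else is named, with each barrier counted from the minimum at the reactant end of the path. The first single point keeps the basis set of the optimisation: set against B3LYP-D3(BJ)/def2-SVP, B3LYP/def2-SVP//B3LYP-D3(BJ)/def2-SVP raises the barrier, counted from the minimum at the reactant end of the path, by 1.2 kcal/mol, both in electronic energy in the gas phase. The next level replaces both parts of the name: set against B3LYP-D3(BJ)/def2-SVP, M06-2X/def2-TZVP//B3LYP-D3(BJ)/def2-SVP raises the barrier, counted from the minimum at the reactant end of the path, by 7.0 kcal/mol, both in electronic energy in the gas phase. The last level has that same basis set: set against B3LYP-D3(BJ)/def2-SVP, ωB97M-V/def2-TZVP//B3LYP-D3(BJ)/def2-SVP raises the barrier, counted from the minimum at the reactant end of the path, by 6.1 kcal/mol, both in electronic energy in the gas phase.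

Now the barriers themselves. The methyl transfer from N2 to N5 costs a 74.3 kcal/mol barrier in electronic energy above the minimum at the reactant end of the path at B3LYP-D3(BJ)/def2-SVP in the gas phase. The first single point gives a 75.5 kcal/mol barrier in electronic energy above the minimum at the reactant end of the path at B3LYP/def2-SVP//B3LYP-D3(BJ)/def2-SVP in the gas phase. The next one assigns this saddle point an 81.3 kcal/mol barrier in electronic energy above the minimum at the reactant end of the path at M06-2X/def2-TZVP//B3LYP-D3(BJ)/def2-SVP in the gas phase. For the last single point the calculation has an 80.4 kcal/mol barrier in electronic energy above the minimum at the reactant end of the path at ωB97M-V/def2-TZVP//B3LYP-D3(BJ)/def2-SVP in the gas phase.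

Now the step as a whole, from minimum to minimum. The optimised structures carry a 21.9 kcal/mol reaction energy in electronic energy between the minima at the two ends of the path at B3LYP-D3(BJ)/def2-SVP in the gas phase. The first single point yields a 22.8 kcal/mol reaction energy in electronic energy between the minima at the two ends of the path at B3LYP/def2-SVP//B3LYP-D3(BJ)/def2-SVP in the gas phase. Next comes a 22.5 kcal/mol reaction energy in electronic energy between the minima at the two ends of the path at M06-2X/def2-TZVP//B3LYP-D3(BJ)/def2-SVP in the gas phase. The last single point delivers a 23.6 kcal/mol reaction energy in electronic energy between the minima at the two ends of the path at ωB97M-V/def2-TZVP//B3LYP-D3(BJ)/def2-SVP in the gas phase.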